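`FC(F)[C:6]1=[CH:3][CH:9]=[CH:2][CH2:7][S:4]1`

Both molecules are six-membered rings of five carbons and one sulfur. They differ in one group on C6: in `FC(F)[C:6]1=[CH:3][CH:9]=[CH:2][CH2:7][S:4]1` it is difluoromethyl, and in `COC(=O)[C:6]1=[CH:3][CH:9]=[CH:2][CH2:7][S:4]1` it is methoxycarbonyl. In the ring, C6 is joined to S4 and carries a double bond to C3. S4 is also joined to C7, the one saturated ring carbon. Another double bond joins C9 and C2.

What does the ring do? The step, drawn for the difluoromethyl member, is `FC(F)[C:6]1=[CH:3][CH:9]=[CH:2][CH2:7][S:4]1>>FC(F)[C:6](/[CH:3]=[CH:9]\[CH:2]=[CH2:7])=[S:4]`. S4-C7 breaks and the ring opens to a chain. S4-C6, C3-C9 and C2-C7 rise to double bonds, and C3-C6 and C2-C9 drop to single bonds. C7 ends as a methylene end of a diene. C6 keeps its three neighbours and becomes a thiocarbonyl carbon. The varied group stands on that atom, next to S4, one atom away from the bond that breaks.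

What should the group do to the barrier? The forecaster reasoned that difluoromethyl would act through its single bonds only. It expected that group to affect reactant and transition state nearly alike. The ester group was thought to be a pi acceptor that would conjugate with the pi system on C6. The forecaster argued that the ester would lower the energy of the polarized thiocarbonyl unit growing in the transition state. Withdrawal of density from C6 should also ease the loosening of the bond to C7. The forecaster concluded that the ester should stabilize the transition state somewhat more than the reactant. It expected the methoxycarbonyl member to have the lower barrier, by a gap that it estimated.

Unless the sentence names something else, read every energy as electronic energy at ωB97M-V/def2-TZVP on geometries from B3LYP-D3(BJ)/def2-SVP in the gas phase and every barrier as measured from the reactant at its lowest located minimum. The blind forecast that the methoxycarbonyl member would have the lower barrier does not hold: the barrier in electronic energy above the reactant at its lowest located minimum at ωB97M-V/def2-TZVP//B3LYP-D3(BJ)/def2-SVP in the gas phase for the methoxycarbonyl member, 35.8 kcal/mol, is higher than that for the difluoromethyl member, 33.1 kcal/mol. As for the size of the gap, the blind forecast of 1.5 kcal/mol for the gap by which the methoxycarbonyl member would lie below the other, both barriers taken in electronic energy above the reactant at its lowest located minimum at ωB97M-V/def2-TZVP//B3LYP-D3(BJ)/def2-SVP in the gas phase, came out 4.2 kcal/mol too large. Side by side, the barrier in electronic energy above the reactant at its lowest located minimum at ωB97M-V/def2-TZVP//B3LYP-D3(BJ)/def2-SVP in the gas phase of the difluoromethyl member lies 2.7 kcal/mol below that of the methoxycarbonyl member.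

What happens at the two transition states? The group stands beside S4, and the bond to ask about is S4-C7. By bond order is meant the Wiberg bond order in the IAO basis, by charge the IAO charge, at B3LYP-D3(BJ)/def2-SVP. For this breaking bond, the share of its change in bond order that S4-C7 has made at the transition state of the difluoromethyl member, 71%, is smaller than that at the transition state of the methoxycarbonyl member, 77%. Along the whole path, the transition state is late in both members.

The two ends of that bond are the next place to look. At these atoms, the two members are about the same in the charge on S4 and the charge on C7, all at the transition state.

Where does each step end? Once the chain has formed, the reaction energy in electronic energy between the reactant and the product, each at its lowest located minimum at ωB97M-V/def2-TZVP//B3LYP-D3(BJ)/def2-SVP in the gas phase for the methoxycarbonyl member, 25.3 kcal/mol, is higher than that for the difluoromethyl member, 20.7 kcal/mol.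

One question remains: how do the two barriers stand with the method that supplied the geometries? There, the barrier in electronic energy above the reactant at its lowest located minimum at B3LYP-D3(BJ)/def2-SVP in the gas phase for the difluoromethyl member, 25.5 kcal/mol, is lower than that for the methoxycarbonyl member, 28.5 kcal/mol.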